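The question: how high is the barrier of the step below, given that one saddle point can be quoted as several different numbers?

In `C=CC[N+:7](=[CH2:5])[O-:4]`, N7 carries a formal positive charge and bears three groups: the formally negative O4, the methylene end C5 and an allyl group. In `C1C[CH:2]=[CH:3]O1`, a ring of five atoms holds the double bond between C3 and C2. C3 sits next to the ring oxygen, and C2 sits next to a ring methylene group. The whole reaction is `C=CC[N+:7](=[CH2:5])[O-:4].C1C[CH:2]=[CH:3]O1>>C=CC[N:7]1[CH2:5][C@@H:3]2OCC[C@@H:2]2[O:4]1`. C5-C3 and O4-C2 form in this step, and a new ring of five atoms closes through N7. C5-N7 drops to a single bond, and C3-C2 drops to a single bond. As drawn, from left to right, this step is a 1,3-dipolar cycloaddition of a nitrone to an alkene. The transition state is endo, with the reacting atoms in a ring of five atoms.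

Three things are open. How high does this saddle point lie? What happens to the number when the kind of energy changes? What happens to it when the level of theory changes?

Unless the sentence names something else, read every energy as electronic energy at ωB97M-V/def2-TZVP on geometries from B3LYP-D3(BJ)/def2-SVP in the gas phase and every barrier as measured from the separated molecules. On that footing, the calculation finds a 17.1 kcal/mol barrier at ωB97M-V/def2-TZVP//B3LYP-D3(BJ)/def2-SVP in the gas phase, in electronic energy, above the separated molecules.

Now the kind of energy, starting from this bare electronic value. Zero-point energy is the energy of vibration that every molecule retains in its lowest vibrational state. With that term included, the step stands at an 18.3 kcal/mol barrier at ωB97M-V/def2-TZVP//B3LYP-D3(BJ)/def2-SVP in the gas phase, in electronic energy with zero-point energy, above the separated molecules. Enthalpy is the next kind, with a 17.7 kcal/mol barrier at ωB97M-V/def2-TZVP//B3LYP-D3(BJ)/def2-SVP in the gas phase, in enthalpy, above the separated molecules. Free energy comes next, and here the saddle point has a 30.7 kcal/mol barrier at ωB97M-V/def2-TZVP//B3LYP-D3(BJ)/def2-SVP in the gas phase, in free energy (harmonic, 1 atm), above the separated molecules. Treating the low modes after Grimme gives a 31.5 kcal/mol barrier at ωB97M-V/def2-TZVP//B3LYP-D3(BJ)/def2-SVP in the gas phase, in free energy (low modes after Grimme, 1 atm), above the separated molecules. The standard state is the remaining choice, and the harmonic treatment then gives a 28.9 kcal/mol barrier at ωB97M-V/def2-TZVP//B3LYP-D3(BJ)/def2-SVP in the gas phase, in free energy (harmonic, 1 M), above the separated molecules. The same standard state with the low modes after Grimme gives a 29.6 kcal/mol barrier at ωB97M-V/def2-TZVP//B3LYP-D3(BJ)/def2-SVP in the gas phase, in free energy (low modes after Grimme, 1 M), above the separated molecules.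

The level of theory is the other variable, and the structures stay in place while it varies. Keeping the structures of the saddle point and of the minima on both sides as B3LYP-D3(BJ)/def2-SVP gave them, the barrier in electronic energy above the separated molecules in the gas phase is 10.8 kcal/mol at B3LYP-D3(BJ)/def2-SVP, 10.3 kcal/mol at B3LYP-D3(BJ)/6-31G(d), 18.3 kcal/mol at M06-2X/def2-TZVP, 18.2 kcal/mol at ωB97X-D/def2-TZVP and 17.1 kcal/mol at ωB97M-V/def2-TZVP. How does each level stand against the one that supplied the geometries? With B3LYP-D3(BJ)/def2-SVP as the reference, B3LYP-D3(BJ)/6-31G(d)//B3LYP-D3(BJ)/def2-SVP moves the barrier, counted from the separated molecules, by no more than 0.5 kcal/mol, in electronic energy in the gas phase: the two values count as about the same. For the first of the two remaining levels, with B3LYP-D3(BJ)/def2-SVP as the reference, M06-2X/def2-TZVP//B3LYP-D3(BJ)/def2-SVP gives a barrier, counted from the separated molecules, that is 7.5 kcal/mol higher, in electronic energy in the gas phase. For the second, with B3LYP-D3(BJ)/def2-SVP as the reference, ωB97X-D/def2-TZVP//B3LYP-D3(BJ)/def2-SVP gives a barrier, counted from the separated molecules, that is 7.4 kcal/mol higher, in electronic energy in the gas phase.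

Where does the step lead? The path ends with a -23.2 kcal/mol reaction energy at B3LYP-D3(BJ)/def2-SVP in the gas phase, in electronic energy, between the minima at the two ends of the path. The calculation also gives a -28.9 kcal/mol reaction energy at ωB97M-V/def2-TZVP//B3LYP-D3(BJ)/def2-SVP in the gas phase, in electronic energy, between the minima at the two ends of the path.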